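`C[Si](C)(C)[C:4]1=[CH:3][C@@H:6](C)[O:2]1>>C[Si](C)(C)[C:4](/[CH:3]=[CH:6]/C)=[O:2]`

`C[Si](C)(C)C[C:4]1=[CH:3][C@H:6](C)[O:2]1>>C[Si](C)(C)C[C:4](/[CH:3]=[CH:6]/C)=[O:2]`

Taken from left to right as drawn, the one reaction is a four-electron ring opening of a 2H-oxete and so is the other.

Both members start from the same core: a four-membered ring of one oxygen and three carbons, holding one double bond, with a methyl group on the ring's saturated carbon. Both end in the same open-chain core: a carbonyl joined to a carbon-carbon double bond, with that methyl group on the outer alkene carbon. On the left-hand side, O2 is bonded to both C4 and C6, C4 is double-bonded to C3, and C3 is singly bonded to C6. On the right-hand side the ring is gone. In both members O2-C6 breaks, O2-C4 rises to a double bond, C3-C6 rises to a double bond, and C4-C3 drops to a single bond. The new C3-C6 double bond is drawn trans. The one group that changes sits on C4, an atom whose bonds change. In the trimethylsilyl member, silicon is bonded directly to C4 on both sides of the arrow. In the (trimethylsilyl)methyl member, a methylene carbon is bonded to C4 on both sides, and the silicon sits on that methylene, one atom removed from C4.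

Gas phase and electronic energy are common to the four reaction energies; which member has the lower, that is the more negative, reaction energy is said only for differences above 1.0 kcal/mol; a reaction energy is, for both members, the difference between the reactant and the product, each at its lowest located minimum, left-hand side subtracted from right-hand side; the four numbers rest on the structures optimised at B3LYP-D3(BJ)/def2-SVP.

At B3LYP/def2-SVP the reaction energy of the trimethylsilyl member is -22.3 kcal/mol and that of the (trimethylsilyl)methyl member -27.5 kcal/mol, so that the (trimethylsilyl)methyl member lies 5.2 kcal/mol lower.

Taken at B3LYP-D3(BJ)/def2-SVP, the reaction energy is -22.8 kcal/mol in the trimethylsilyl member's case and -28.2 kcal/mol in the (trimethylsilyl)methyl member's; the two differ by 5.4 kcal/mol, with the (trimethylsilyl)methyl member the lower.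

The difference, the (trimethylsilyl)methyl member's reaction energy less the trimethylsilyl member's, is itself a reaction energy: that of a formal exchange, the (trimethylsilyl)methyl member's reaction run forwards and the trimethylsilyl member's run backwards.

The shifts from B3LYP/def2-SVP to B3LYP-D3(BJ)/def2-SVP are -0.5 kcal/mol (the trimethylsilyl member) and -0.7 kcal/mol (the (trimethylsilyl)methyl member); the difference reads -5.2 kcal/mol at B3LYP/def2-SVP and -5.4 kcal/mol at B3LYP-D3(BJ)/def2-SVP and so changes by 0.2 kcal/mol.

For this class the count runs over 368 pairs, which draw on 264 reactions: by size, reaction energies shift by 0.6 kcal/mol in the median and differences change by 0.3 kcal/mol; eight in ten differences change by no more than 0.6 kcal/mol; ranking is possible at B3LYP/def2-SVP for 310 pairs: at B3LYP-D3(BJ)/def2-SVP the ranking comes out the same in 297, opposite in none, too close to call in 13; that count includes this pair.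

Given a further pair from this class, the difference at B3LYP-D3(BJ)/def2-SVP can be put equal to the one at B3LYP/def2-SVP, a rule that is off by 0.6 kcal/mol or less eight times out of ten; of the 310 ranked pairs the ranking survives in 297; for a single reaction energy the median shift is 0.6 kcal/mol, two times the difference's 0.3 kcal/mol or more; the 0.6 kcal/mol reflects how the differences scatter, not how accurate either level is.

This pair: a change of 0.2 kcal/mol in the difference, within the 0.6 kcal/mol that covers eight pairs in ten; the (trimethylsilyl)methyl member stays the lower member, at B3LYP/def2-SVP and at B3LYP-D3(BJ)/def2-SVP.

How often such an estimate holds was counted on some computed cases of the class; for further cases it may hold less often.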